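In `[H]/N=[CH:2]\[N:6](O)/[C:9](N)=[N:4]/[H]>>[H]/N=[CH:2]\[NH:4]/[C:9](N)=[N:6]/O`, the bond to be made is C2-N4 and the bond to be broken is N6-C2. This step is classed by the bonds that change in it: a carbon-nitrogen bond forms, a carbon-nitrogen bond breaks, a carbon-nitrogen single bond becomes a double bond and a carbon-nitrogen double bond becomes a single bond; the other members are steps that start from one molecule, taken from two public data sets and computed anew, that share this pattern. In the steps of one class the same bonds change and the same ones share an atom; the members have at most 9 non-hydrogen atoms.

The reactant is a neutral open chain, no formal charges anywhere in the drawing, with N6 near its middle. N6 carries a hydroxyl group and has two carbon neighbours. One is C2, a carbon with one hydrogen, double-bonded to an imine nitrogen that bears a hydrogen of its own. The other is C9, which carries an amino group and is double-bonded to N4, and N4 bears one hydrogen. Reading along the backbone, the atoms that matter run C2, N6, C9, N4, so the new bond joins the two ends of that stretch. C2 changes partner, from N6 to N4. At the saddle point the reacting atoms C2, N4, C9 and N6 form a ring of four atoms. N6-C9 rises to a double bond, and C9-N4 drops to a single bond. In the product N4 bears C2, C9 and a hydrogen, and N6 is left with C9 and the hydroxyl group.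

Counted from the minimum at the reactant end of the path: electronic energies, gas phase, geometries from B3LYP-D3(BJ)/def2-SVP throughout. At B3LYP/def2-SVP this step's barrier is 44.0 kcal/mol, at B3LYP-D3(BJ)/def2-SVP 44.8 kcal/mol: a move by +0.8 kcal/mol. Its class, 83 steps computed alike, has a median of 0.0 kcal/mol for that change, with eight of ten from -0.8 kcal/mol to +0.7 kcal/mol: this step lies over the upper end of that span. The class's median move is small, 0.0 kcal/mol, so it is the allowance that counts; what carries over to a next step computed alike is the barrier at B3LYP/def2-SVP plus the class's median, with an allowance of 0.8 kcal/mol, as an estimate of the barrier at B3LYP-D3(BJ)/def2-SVP: the sum lay that near in eight of ten or more of the steps counted. Taken as it is, this step's barrier at B3LYP/def2-SVP misses the one at B3LYP-D3(BJ)/def2-SVP by 0.8 kcal/mol; with the median added the sum reads 44.0 kcal/mol and misses by 0.8 kcal/mol: within the allowance; the allowance is the greater distance from the median to an end of the span, so a step past the end nearer the median may still lie within it. This step belongs to the 83 steps counted.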